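`C[C@H:9]1[CH:6]=[C:7](c2ccc(Br)cc2)[CH2:2][C:1]1=[O:5]>>C/[CH:9]=[CH:6]\[C:7](c1ccc(Br)cc1)=[CH2:2].[C-:1]#[O+:5]`

`C[C@@H:9]1[CH:6]=[C:7](C(F)(F)F)[CH2:2][C:1]1=[O:5]>>C/[CH:9]=[CH:6]\[C:7](C(F)(F)F)=[CH2:2].[C-:1]#[O+:5]`

Taken from left to right as drawn, the one reaction is a cheletropic loss of carbon monoxide from a cyclic ketone to a diene and so is the other.

The 4-bromophenyl member and the trifluoromethyl member share one skeleton: on the left-hand side of each stands a five-membered ring of C1, C2, C7, C6 and C9, with the ketone carbon C1 carrying O5, a methyl group on C9, and a ring double bond between C6 and C7. On the right-hand side of each stand two molecules: an open-chain diene running C9, C6, C7, C2, and carbon monoxide, made of C1 and O5. In both reactions C9-C1 and C2-C1 break, which takes C1 out of the ring. C9-C6 rises to a double bond and C7-C2 rises to a double bond, while C6-C7 drops to a single bond. C1-O5, drawn double on the left-hand side, is drawn triple in carbon monoxide. The one group that is changed sits on C7: a 4-bromophenyl group in the 4-bromophenyl member, a trifluoromethyl group in the trifluoromethyl member. On each side C7 is an atom whose bonds to C6 and C2 change order. C2-C1 starts on the neighbouring atom, and C9-C1 lies further off.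

The reaction energies compared come from the single level B3LYP-D3(BJ)/def2-SVP, for the gas phase; two reaction energies within 1.0 kcal/mol of each other are too close to call; otherwise the more negative one is named as the lower; one definition serves both members: right-hand side less left-hand side, taken between the separate, relaxed molecules of the two sides; structures are not part of the comparison: reactants and products are those of B3LYP-D3(BJ)/def2-SVP, and so are the harmonic frequencies; free energy is meant at 298.15 K, with each molecule as an ideal gas at 1 atm; one molecule ends as two in both reactions: translation and rotation are gained at the cost of vibration, a gain of entropy that the free energy counts and the electronic energy does not. For the reaction energy in electronic energy the calculation returns 32.5 kcal/mol for the 4-bromophenyl member and 31.3 kcal/mol for the trifluoromethyl member; the two differ by 1.2 kcal/mol, with the trifluoromethyl member the lower. In free energy the 4-bromophenyl member shows a reaction energy of 17.8 kcal/mol, the trifluoromethyl member one of 16.5 kcal/mol; the two differ by 1.3 kcal/mol, with the trifluoromethyl member the lower. Subtracting the 4-bromophenyl member's reaction energy from the trifluoromethyl member's gives the energy of a formal exchange: the trifluoromethyl member's reaction forwards, the 4-bromophenyl member's backwards. Between electronic energy and free energy the shifts in reaction energy are -14.7 kcal/mol for the 4-bromophenyl member, -14.8 kcal/mol for the trifluoromethyl member; the difference was -1.2 kcal/mol and becomes -1.3 kcal/mol: a change of 0.1 kcal/mol. The count for this class covers 320 pairs built from 264 reactions: 0.3 kcal/mol is the median size of a difference's change, 14.8 kcal/mol that of a reaction energy's shift; in eight pairs out of ten the change is 0.7 kcal/mol or less; ranking is possible in electronic energy for 192 pairs: in free energy the ranking comes out the same in 163, opposite in none, too close to call in 29; that count includes this pair. If a further pair from the class is to be judged, estimate the difference in free energy by the one in electronic energy; eight times out of ten the two lie within 0.7 kcal/mol; in 163 of the 192 ranked pairs the lower member stays the same; the 0.3 kcal/mol of a difference compares with 14.8 kcal/mol for a reaction energy on its own: at least double; the counts compare one setting with the other and give no verdict on the harmonic treatment. This pair: a change of 0.1 kcal/mol in the difference, within the 0.7 kcal/mol that covers eight pairs in ten; the trifluoromethyl member stays the lower member, in electronic energy and in free energy.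

How often such an estimate holds was counted on some computed cases of the class; for further cases it may hold less often.

With the geometries unchanged, a better level, ωB97M-V/def2-TZVP, gives electronic reaction energies of +27.1 kcal/mol for the 4-bromophenyl member and +26.4 kcal/mol for the trifluoromethyl member.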